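`C/[CH:8]=[CH:3]/[CH:7]=[CH2:6].C[C:2]#[C:4]C#N>>C[C@@H:8]1[CH:3]=[CH:7][CH2:6][C:4](C#N)=[C:2]1C`

`c1ccc(O/[CH:8]=[CH:3]/[CH:7]=[CH2:6])cc1.C[C:2]#[C:4]C#N>>C[C:2]1=[C:4](C#N)[CH2:6][CH:7]=[CH:3][C@H:8]1Oc1ccccc1`

Read from left to right, both reactions drawn here are of one class: each is a Diels-Alder reaction with an alkyne as the dienophile.

What stays the same in the methyl member and the phenoxy member is the alkyne and the four-carbon chain of the diene that meets it. The alkyne carries a methyl group on C2 and a cyano group on C4, with the triple bond C4-C2 between those two carbons. The diene runs through C8, C3, C7 and C6, drawn with double bonds at C3-C8 and C6-C7, and C6 is a methylene end. In both reactions two bonds form, C6-C4 and C8-C2, and no bond breaks. C3-C8 and C6-C7 each drop to a single bond, C7-C3 rises to a double bond, and C4-C2 is drawn as a double bond in the product.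

One group differs, and it is the one on C8. In the methyl member C8 carries a methyl group, which makes the diene a pentadiene. In the phenoxy member C8 carries a phenoxy group, bonded through its oxygen to a butadiene chain. C8 is one end of the diene and takes the new bond C8-C2. The varied group therefore sits directly on a carbon that gains a bond.

Each product is a six-membered ring with two double bonds, C7-C3 and C4-C2. The cyano group stands on C4, the alkyne's methyl group on C2, and C6 is the ring's methylene. C8 is a ring carbon carrying one hydrogen and the methyl or phenoxy group.

At 1.0 kcal/mol or less a gap counts as too close to call; the kind of energy and the medium stay the same throughout: electronic energy, in the gas phase; the energies at both levels rest on the geometries optimised at B3LYP-D3(BJ)/def2-SVP; the zero of both barriers is the separated molecules.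

The methyl member's barrier stands at 28.1 kcal/mol and the phenoxy member's at 27.0 kcal/mol at B3LYP/def2-SVP: the two lie 1.1 kcal/mol apart, and the phenoxy member has the lower barrier.

At B3LYP-D3(BJ)/def2-SVP the barrier is 18.7 kcal/mol for the methyl member and 15.9 kcal/mol for the phenoxy member, a gap of 2.8 kcal/mol with the phenoxy member as the lower.

The methyl member's barrier moves by -9.4 kcal/mol from B3LYP/def2-SVP to B3LYP-D3(BJ)/def2-SVP, the phenoxy member's by -11.1 kcal/mol; the phenoxy member's barrier less the methyl member's makes a gap of -1.1 kcal/mol before the change and of -2.8 kcal/mol after, a move of 1.7 kcal/mol.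

Among 215 counted pairs that 239 reactions of the class form, a barrier's move has a median size of 8.9 kcal/mol, a gap's move one of 0.4 kcal/mol, and eight of ten gaps move by no more than 1.2 kcal/mol; the order that is called at B3LYP/def2-SVP, in 133 pairs, stands at B3LYP-D3(BJ)/def2-SVP in 114, is turned round in none and is too close to call in 19; the class's count takes in this pair too.

When a further pair of the class is taken up, what the gap is at B3LYP/def2-SVP serves as the estimate at B3LYP-D3(BJ)/def2-SVP, and eight of ten stay within 1.2 kcal/mol of that; a single barrier is another matter: its median move, 8.9 kcal/mol, is at least twice the gap's, 0.4 kcal/mol; none of these numbers says how accurate either level is.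

With 1.7 kcal/mol, the move of this pair's gap lies beyond the allowance of 1.2 kcal/mol; and the order stands: the lower barrier is the phenoxy member's at B3LYP/def2-SVP and at B3LYP-D3(BJ)/def2-SVP.

How often such an estimate holds was counted on some computed cases of the class; for further cases it may hold less often.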